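Notes for later, on this step: `c1(ccc(OC)cc1)[NH:7][CH2:4]COc1ccc2c(c1)cccc2.C1(c2c(C([N:6]1[O:8])=O)cccc2)=O>>c12c(ccc(c1)OC[CH:4][NH:7]c1ccc(OC)cc1)cccc2.c1c2c(ccc1)C(=O)[N:6](C2=O)[OH:8]`.

The forecaster reasoned that the phthalimide oxyl would act as an electrophilic oxygen-centred radical. This is a hydrogen atom transfer to the phthalimide N-oxyl radical.

The forecaster thought the radical left on C4 would gain from overlap with the lone pair on N7. It thought sharing of that lone pair with the ring would reduce the donation somewhat, and it reasoned that the para methoxy group would keep N7 a good donor. It expected the aryloxy oxygen on the neighbouring carbon to weaken the effect mildly. The forecaster concluded that the C4-H4 bond should be fairly weak and close in strength to the oxygen-hydrogen bond forming on O8.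

It expected a good polar match between the electron-poor oxyl and the electron-rich carbon next to nitrogen, and it thought charge transfer toward the imide should help the transition state. The forecaster also expected good binding between the two partners ahead of reaction, and it reasoned that giving up part of that binding should raise the barrier. From these points the forecaster inferred a single figure for the barrier.

For the geometry, the forecaster expected H4 to sit close to the centre between C4 and O8. It reasoned that a central transition state should have a C4-H4 distance slightly longer than H4-O8, since oxygen-hydrogen bonds should be intrinsically shorter than carbon-hydrogen bonds.

Now the calculation.

A neural network potential named OrbMol v2 gave the geometries and energies. The potential imitates ωB97M-V/def2-TZVPD. A small network taught on like steps at the potential's target DFT level adjusted the electronic energies and left the geometries unchanged.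

Gas-phase electronic energy is meant, measured from the complex of both partners.

Computed, the step has a barrier that comes to 21.6 kcal/mol. The blind guess of 11.0 kcal/mol for the barrier proved 10.6 kcal/mol too low. Only one starting conformer and arrangement of the partners was followed.

Next, the heavy atoms beside the moving hydrogen. The structures carry an N7-C4 distance of 1.45 Å at the path's reactant end, an N7-C4 distance of 1.39 Å at the saddle point and an N7-C4 distance of 1.37 Å at the path's end. On the phthalimide oxyl side they carry an N6-O8 distance of 1.25 Å at the reactant end, an N6-O8 distance of 1.32 Å at the transition state and an N6-O8 distance of 1.36 Å at the path's end.

Now the bond that breaks: the reactant has C4-H4 measuring 1.10 Å at the reactant end of the path, and the saddle point has C4-H4 at 1.27 Å at the saddle. The guess of 1.28 Å for C4-H4 proved 0.01 Å too long.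

The bond that forms remains. The product has H4-O8 of length 0.98 Å at the path's product end, and the saddle point has H4-O8 measuring 1.34 Å in the transition structure. The guess of 1.24 Å for H4-O8 came out 0.10 Å too short. Zero-point energy is left out of the electronic energies, and a hydrogen moves in this step. Not drawn is a hydrogen bond at the end, from the former H4 to a bridging oxygen (two bonds from C4).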